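Two bonds have to be made in `[CH:1]#[N+:3][O-:7].C[N:6]=[CH2:8]>>C[N:6]1[CH:1]=[N:3][O:7][CH2:8]1`: C1-N6 and O7-C8. Nothing is broken outright. C1-N3 drops to a double bond, and N6-C8 drops to a single bond.

As drawn, from left to right, this step is a 1,3-dipolar cycloaddition of a nitrile oxide to an imine.

The atoms can be followed through the drawing. C1 carries one hydrogen and is bound to N3, and N3 carries O7. In the partner, N6 bears the methyl group and C8 is a methylene end. The two new bonds join these ends, so the product `C[N:6]1[CH:1]=[N:3][O:7][CH2:8]1` is a ring of five atoms, with N6, C1, N3, O7 and C8 in that order around it.

Three matters stay open. How high is the barrier? From which point is it counted? How far does the number move when the level or the medium changes?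

Height comes first, and what follows is electronic energy at ωB97M-V/def2-TZVP on geometries from B3LYP-D3(BJ)/def2-SVP in the gas phase wherever nothing else is named, with each barrier counted from the separated molecules. The step then faces a 13.5 kcal/mol barrier in electronic energy above the separated molecules at ωB97M-V/def2-TZVP//B3LYP-D3(BJ)/def2-SVP in the gas phase.

Is there a second place to start the count? The two molecules also form a complex at the reactant end of the path. That second zero brings a 16.5 kcal/mol barrier in electronic energy above the complex of the two partners at ωB97M-V/def2-TZVP//B3LYP-D3(BJ)/def2-SVP in the gas phase.

The gap between the two zeros is a number of its own. Counted from the complex of the two partners the barrier in electronic energy at B3LYP-D3(BJ)/def2-SVP in the gas phase is 4.0 kcal/mol higher than counted from the separated molecules. The depth of the complex is no sharp number here: in a double-zeta basis close partners borrow each other's basis functions, and that lowers both the complex and the transition state by a few kcal/mol against the separated molecules.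

What becomes of the barrier when the structures stay and the energy method changes?

Five methods can be set side by side: on the geometries optimised at B3LYP-D3(BJ)/def2-SVP, the saddle point's and those of the minima on both sides, the barrier in electronic energy above the separated molecules in the gas phase comes to 9.5 kcal/mol at B3LYP-D3(BJ)/def2-SVP, 13.3 kcal/mol at M06-2X/6-311+G(d,p), 11.0 kcal/mol at PBE0-D3(BJ)/def2-TZVP, 12.7 kcal/mol at ωB97X-D/def2-SVP and 13.5 kcal/mol at ωB97M-V/def2-TZVP. Each shift can also be read against the method of the geometry. For the first of these, in electronic energy in the gas phase, the change from B3LYP-D3(BJ)/def2-SVP to M06-2X/6-311+G(d,p)//B3LYP-D3(BJ)/def2-SVP raises the barrier, counted from the separated molecules, by 3.8 kcal/mol. The next comparison is this one: in electronic energy in the gas phase, the change from B3LYP-D3(BJ)/def2-SVP to PBE0-D3(BJ)/def2-TZVP//B3LYP-D3(BJ)/def2-SVP raises the barrier, counted from the separated molecules, by 1.5 kcal/mol. The third stays in the small basis, and in electronic energy in the gas phase, the change from B3LYP-D3(BJ)/def2-SVP to ωB97X-D/def2-SVP//B3LYP-D3(BJ)/def2-SVP raises the barrier, counted from the separated molecules, by 3.2 kcal/mol.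

And what of the surroundings? Two solvents enter the calculation, each through two continuum models. For the first solvent, going from the gas phase to a conductor-like polarizable continuum model of acetonitrile at B3LYP-D3(BJ)/def2-SVP, in electronic energy, raises the barrier, counted from the separated molecules, by 1.4 kcal/mol. With its second model, going from the gas phase to the SMD (solvation model based on density) continuum model of acetonitrile at B3LYP-D3(BJ)/def2-SVP, in electronic energy, moves the barrier, counted from the separated molecules, by 0.2 kcal/mol, which counts as about the same. The other solvent comes next, and going from the gas phase to a conductor-like polarizable continuum model of toluene at B3LYP-D3(BJ)/def2-SVP, in electronic energy, moves the barrier, counted from the separated molecules, by 0.7 kcal/mol, which counts as about the same. With its second model, going from the gas phase to the SMD (solvation model based on density) continuum model of toluene at B3LYP-D3(BJ)/def2-SVP, in electronic energy, moves the barrier, counted from the separated molecules, by 0.3 kcal/mol, which counts as about the same.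

Where does the step lead, once the ring is closed?

The path shows a reaction energy of -36.5 kcal/mol in electronic energy between the minima at the two ends of the path at B3LYP-D3(BJ)/def2-SVP in the gas phase.

The step has a reaction energy of -42.0 kcal/mol in electronic energy between the minima at the two ends of the path at ωB97M-V/def2-TZVP//B3LYP-D3(BJ)/def2-SVP in the gas phase.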